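Let me read the drawing. `FC(F)[CH2:7][OH:8].Fc1cc(F)cc([C:9](C(F)F)=[O:5])c1>>FC(F)[CH:7]=[O:8].Fc1cc(F)cc([C@H:9](C(F)F)[OH:5])c1`. On the left, C7 carries H7, O8 and a difluoromethyl group, and O8 carries H8. C9 is a carbonyl carbon: it carries O5, a second difluoromethyl group and a 3,5-difluorophenyl ring. On the right, the former H7 sits on C9 and the former H8 sits on O5. I count the changes. H7-C9 forms and H8-O5 forms. H7-C7 breaks and O8-H8 breaks. C7-O8 rises to a double bond, and C9-O5 drops to a single bond.

Now the one change. The alcohol stays `[OH:8][CH2:7]C(F)F`. The ketone becomes `[O:5]=[C:9](c1c(F)c(F)c(F)c(F)c1F)C(F)F`, with a pentafluorophenyl ring on C9. The group that varies stands directly on C9, an atom that takes up a new bond to the former H7. The two ortho positions of the ring now carry fluorine too.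

The forecaster reasoned that C9 would take up electron density as the hydride arrives. It reasoned that five fluorines would withdraw far more strongly than two meta fluorines. The forecaster expected a more electrophilic ketone from that pull. The forecaster argued that the ortho fluorines would twist the ring out of the carbonyl plane. Less conjugation would then be lost on the way to the transition state. It concluded that the pentafluorophenyl member would have the lower barrier. The forecaster also guessed a size for the gap between the two barriers.

The setting, unless another is named: electronic energy, ωB97M-V/def2-TZVP//B3LYP-D3(BJ)/def2-SVP, the gas phase, with a barrier measured from the separated molecules. The blind forecast that the pentafluorophenyl member would have the lower barrier holds: the barrier in electronic energy above the separated molecules at ωB97M-V/def2-TZVP//B3LYP-D3(BJ)/def2-SVP in the gas phase for the pentafluorophenyl member, 31.1 kcal/mol, is lower than that for the 3,5-difluorophenyl member, 33.2 kcal/mol. On the size of the gap, the blind forecast of 3.0 kcal/mol for the gap by which the pentafluorophenyl member would lie below the other, both barriers taken in electronic energy above the separated molecules at ωB97M-V/def2-TZVP//B3LYP-D3(BJ)/def2-SVP in the gas phase, came out 0.9 kcal/mol too large, which counts as a hit. For the pair as a whole, the barrier in electronic energy above the separated molecules at ωB97M-V/def2-TZVP//B3LYP-D3(BJ)/def2-SVP in the gas phase of the pentafluorophenyl member lies 2.1 kcal/mol below that of the 3,5-difluorophenyl member.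

I go to the transition states. The ring stands on C9. I ask next about the two bonds to H7. Charges are IAO charges and bond orders are Wiberg bond orders in the IAO basis, at B3LYP-D3(BJ)/def2-SVP. For the hydrogen passing between the two carbons, H7-C7 and H7-C9 are about equally far along at the transition state of the 3,5-difluorophenyl member. I commit to that and move to the hydrogen passing between the two oxygens, where H8-O5 and O8-H8 are about equally far along at the transition state of the 3,5-difluorophenyl member. Now the pentafluorophenyl ring, and its four bonds as one question. At the transition state of the pentafluorophenyl member, H7-C9, H8-O5, H7-C7 and O8-H8 are about equally far along.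

Where on the path do the two saddle points sit? The transition state is central in both members. I set the members side by side, atom by atom. The two members are about the same in the mean share of their change in bond order that the four forming and breaking bonds have made, the charge on H7, the charge on C7, the charge on O8, the charge on H8, the charge on C9, the charge on O5 and the synchronicity, all at the transition state.

Where does the step end? The reaction energy in electronic energy between the separate, relaxed molecules of the two sides at ωB97M-V/def2-TZVP//B3LYP-D3(BJ)/def2-SVP in the gas phase for the 3,5-difluorophenyl member, 5.2 kcal/mol, is higher than that for the pentafluorophenyl member, -0.1 kcal/mol.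

One more pair of barriers remains, from the method of the geometries. The barrier in electronic energy above the separated molecules at B3LYP-D3(BJ)/def2-SVP in the gas phase for the pentafluorophenyl member, 20.4 kcal/mol, is lower than that for the 3,5-difluorophenyl member, 22.7 kcal/mol.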